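`COC[C:4]1=[C:7](Cl)[C:1](=[O:5])[C:6](=[O:2])[O:9]1`

What does replacing the methoxymethyl group on C4 with a 4-acetylphenyl group do to the loss of carbon monoxide from this five-membered ring?

The two reactants are `COC[C:4]1=[C:7](Cl)[C:1](=[O:5])[C:6](=[O:2])[O:9]1` and `CC(=O)c1ccc([C:4]2=[C:7](Cl)[C:1](=[O:5])[C:6](=[O:2])[O:9]2)cc1`. In both, the ring runs O9, C4, C7, C1, C6. C4 carries the varied group and is bonded to O9 and C7; C7 carries chlorine; C1 and C6 carry the carbonyl oxygens O5 and O2. For the methoxymethyl member the step is written `COC[C:4]1=[C:7](Cl)[C:1](=[O:5])[C:6](=[O:2])[O:9]1>>COC[C:4]([C:7](Cl)=[C:1]=[O:5])=[O:9].[C-:6]#[O+:2]`. Two bonds break, O9-C6 and C6-C1, and C6 leaves with O2 as carbon monoxide. O9-C4 rises to a double bond, C7-C4 drops to a single bond, C1-C7 rises to a double bond and C6-O2 rises to a triple bond. The varied group stands directly on C4. Neither breaking bond touches C4, but both of its ring bonds change order, and its neighbour O9 is one end of O9-C6.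

The forecaster pictured positive character spread over C4 and O9 in the transition state. It reasoned that a group feeding electron density into this centre by conjugation should lower the barrier. It reasoned that a group acting only by inductive withdrawal should raise it. The forecaster thought that the aryl ring of the 4-acetylphenyl group could still delocalise charge at C4. The forecaster judged that the methoxymethyl group would offer C4 no pi system and would act mainly by induction through its oxygen. The forecaster expected the 4-acetylphenyl member to have the lower barrier, and it guessed a size for the gap.

The level is ωB97M-V/def2-TZVP//B3LYP-D3(BJ)/def2-SVP in the gas phase and the energies are given in electronic energy, unless something else is named; a barrier is counted from the reactant at its lowest located minimum. The blind forecast that the 4-acetylphenyl member would have the lower barrier does not hold: the barrier in electronic energy above the reactant at its lowest located minimum at ωB97M-V/def2-TZVP//B3LYP-D3(BJ)/def2-SVP in the gas phase for the 4-acetylphenyl member, 32.6 kcal/mol, is higher than that for the methoxymethyl member, 29.0 kcal/mol. On the margin, the blind forecast of 2.0 kcal/mol for the gap by which the 4-acetylphenyl member would lie below the other, both barriers taken in electronic energy above the reactant at its lowest located minimum at ωB97M-V/def2-TZVP//B3LYP-D3(BJ)/def2-SVP in the gas phase, came out 5.6 kcal/mol too large. In the calculation, the barrier in electronic energy above the reactant at its lowest located minimum at ωB97M-V/def2-TZVP//B3LYP-D3(BJ)/def2-SVP in the gas phase of the methoxymethyl member lies 3.6 kcal/mol below that of the 4-acetylphenyl member.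

The transition states come next. Bond orders are Wiberg bond orders in the IAO basis and charges are IAO charges, at B3LYP-D3(BJ)/def2-SVP. The bonds to ask about are O9-C6, at the oxygen bonded to C4, and then C6-C1, and with them the charges on O9, C6 and C1. The two members are about the same in the O9-C6 distance, the C6-C1 distance, the charge on O9, the charge on C6 and the charge on C1, all at the transition state. Taking each member by itself, O9-C6 is further along than C6-C1 at the transition state of the methoxymethyl member. Likewise, at the transition state of the 4-acetylphenyl member, O9-C6 is further along than C6-C1. Along the path, the transition state is late in both members.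

The step ends in carbon monoxide and the open chain that keeps C4, C7 and C1, and there the reaction energy in electronic energy between the separate, relaxed molecules of the two sides at ωB97M-V/def2-TZVP//B3LYP-D3(BJ)/def2-SVP in the gas phase for the methoxymethyl member, 13.9 kcal/mol, is lower than that for the 4-acetylphenyl member, 20.1 kcal/mol. Last comes the level used for the geometries, where the barrier in electronic energy above the reactant at its lowest located minimum at B3LYP-D3(BJ)/def2-SVP in the gas phase for the methoxymethyl member, 28.7 kcal/mol, is lower than that for the 4-acetylphenyl member, 35.0 kcal/mol.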